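How far along its path does the saddle point of this step lie, and where does that place stand among the steps of its class? At the reactant end of the path, before any bond has started to change, there is one molecule, a ring with a silicon-bearing side chain. The whole step as drawn is `C[Si](C)(C)C[C@H:9]1[CH:2]=[CH:8][CH2:6][S@:1](=O)[O:7]1>>C[Si](C)(C)C/[CH:9]=[CH:2]/[CH:8]=[CH2:6].O=[S:1]=[O:7]`. The step drawn here, read from left to right, is a retro-hetero-Diels-Alder loss of sulfur dioxide from a sultine to a diene.

The reactant `C[Si](C)(C)C[C@H:9]1[CH:2]=[CH:8][CH2:6][S@:1](=O)[O:7]1` is a six-membered ring made of four carbons, one sulfur and one oxygen. Going round it, S1 is bonded to O7, O7 to C9, C9 to C2, C2 to C8 by the double bond of the ring, C8 to C6, and C6 back to S1. S1 also carries a second oxygen, doubly bonded and outside the ring. C6 is a methylene group, and C2 and C8 each bear one hydrogen. C9 bears one hydrogen and a trimethylsilylmethyl group, a methylene that joins C9 to a silicon with three methyl groups. S1 and C9 are stereocentres as drawn, and neither is one in the products.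

On the right stand two molecules, the diene `[CH2:6]=[CH:8]/[CH:2]=[CH:9]/C[Si](C)(C)C` and sulfur dioxide `O=[S:1]=[O:7]`. Two bonds break, C6-S1 and C9-O7, and both belong to the ring. No new bond forms between atoms that were unbonded in the reactant. C6-C8 rises to a double bond, and C2-C9 rises to a double bond. C8-C2 drops to a single bond. O7-S1 rises to a double bond, so S1 leaves with O7 and the outer oxygen as sulfur dioxide. The four carbons C9, C2, C8 and C6 stay joined as the chain of the diene. C6 becomes its unsubstituted methylene end, and C9 becomes the end that bears the trimethylsilylmethyl group. The methylene and the silicon of that group sit next to C9 and take part in none of these bond changes. At the saddle point the reacting atoms form a ring of six atoms, and the shape is exo.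

Counted from the minimum at the reactant end of the path, the energies are electronic, at B3LYP-D3(BJ)/def2-SVP in the gas phase; how far a bond has come is measured by the share made of its change in Wiberg bond order from end to end of the path. The step has a barrier of 13.9 kcal/mol and a reaction energy of +3.6 kcal/mol. The saddle point has C6-S1 at 2.18 Å (bond order 0.50) and C9-O7 at 2.02 Å (bond order 0.36). The 134 steps of its class, computed alike, have a median of 55% for how far the two breaking bonds have come at the saddle point, and eight of ten lie between 52% and 57%; here it is 51% on the mean: this step lies at the lower edge of that span, within a point of its end. Up to a reaction energy of +6.8 kcal/mol, their median, these steps make up the less uphill half, with saddle points at a median of 54%; the other half at 56%: in this class the bonds have come less far at the saddle points of the less uphill steps; this step is of the less uphill half. Beside two other classes computed alike, from the most downhill on, each with its median reaction energy and the median of how far the bonds have come at its saddle points: a 1,3-dipolar cycloaddition of a nitrone to an alkyne, 231 steps: -43.2 kcal/mol, 31%; a Wolff rearrangement, 104 steps: -23.2 kcal/mol, 40%; this step's class, 134 steps: +6.8 kcal/mol, 55%. A next step of this step's class has 3 points to allow for around the class's median: eight of ten or more of its steps keep within that; less far the less uphill that next step is. At the more reliable ωB97M-V/def2-TZVP the median reaction energy for the Wolff rearrangement would be about -33 kcal/mol in place of -23.2 kcal/mol.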